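`[CH2:1]=[N+:6]=[N-:5].COC[C:9]#[N:8]>>COC[C:9]1=[N:8][N:5]=[N:6][CH2:1]1`

`[CH2:1]=[N+:6]=[N-:5].FC(F)(F)[C:9]#[N:8]>>FC(F)(F)[C:9]1=[N:8][N:5]=[N:6][CH2:1]1`

The two reactions shown share their class: either one, taken from left to right as drawn, is a 1,3-dipolar cycloaddition of a diazo compound to a cyano group.

Both members have the same diazo compound on the left-hand side, `[CH2:1]=[N+:6]=[N-:5]`, beside a second molecule that carries a cyano group, with C9 triple-bonded to N8. The right-hand side of each is one neutral molecule with a ring of five atoms: C1, N6, N5, N8 and C9. Two bonds are new there, C1-C9 and N5-N8, and they close the ring. C1-N6 drops to a single bond and C9-N8 drops to a double bond; no bond is broken outright. The formal charges on N6 and N5 are gone. The one group changed is the substituent on C9: a methoxymethyl group in the methoxymethyl member, a trifluoromethyl group in the trifluoromethyl member. On the left-hand side it is bonded to the cyano carbon C9; on the right-hand side it is bonded to the same atom, now a ring atom. On both sides, then, it sits directly on an atom whose bonds change.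

Lower means more negative or less positive, and a lower member is named only where the two differ by more than 1.0 kcal/mol; for both members the reaction energy is taken between the separate, relaxed molecules of the two sides, right-hand side less left-hand side; structures are not part of the comparison: reactants and products are the gas-phase ones in both media; the four reaction energies are electronic energies, computed at B3LYP-D3(BJ)/def2-SVP.

The methoxymethyl member's reaction energy in the gas phase amounts to -13.8 kcal/mol, the trifluoromethyl member's to -18.9 kcal/mol: the trifluoromethyl member is lower in reaction energy by 5.1 kcal/mol.

The methoxymethyl member has a reaction energy of -14.7 kcal/mol in a conductor-like polarizable continuum model of acetonitrile, the trifluoromethyl member one of -22.5 kcal/mol: a difference of 7.8 kcal/mol, and the trifluoromethyl member lies lower.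

On paper, the trifluoromethyl member's reaction forwards and the methoxymethyl member's backwards add up to an exchange, whose energy is the trifluoromethyl member's reaction energy less the methoxymethyl member's.

The step from the gas phase to the conductor-like model of acetonitrile changes the reaction energy of the methoxymethyl member by -0.9 kcal/mol and that of the trifluoromethyl member by -3.6 kcal/mol; the difference was -5.1 kcal/mol and becomes -7.8 kcal/mol: a change of 2.7 kcal/mol.

For this class the count runs over 50 pairs, which draw on 40 reactions: signs aside, the median is 1.5 kcal/mol for a reaction energy's shift and 1.0 kcal/mol for a difference's change, and 2.4 kcal/mol bounds the change in eight pairs out of ten; ranking is possible in the gas phase for 41 pairs: in the conductor-like model of acetonitrile the ranking comes out the same in 29, opposite in 1, too close to call in 11; this pair was itself counted for the class.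

If a further pair from the class is to be judged, carry the difference in the gas phase over unchanged; eight times out of ten the difference in the conductor-like model of acetonitrile lies within 2.4 kcal/mol of that; the lower member stays the lower in 29 of 41 pairs that can be ranked; a difference changes by 1.0 kcal/mol in the median, a reaction energy on its own shifts by 1.5 kcal/mol: more, though not twice as much; whether the continuum model is right in itself, these counts do not say.

This pair's own difference changes by 2.7 kcal/mol between the two settings, outside the rule's 2.4 kcal/mol; the trifluoromethyl member stays the lower member, in the gas phase and in the conductor-like model of acetonitrile.

How often such an estimate holds was counted on some computed cases of the class; for further cases it may hold less often.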